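In `C[C:5]1=[CH:9][C:4](=O)[C@:6]1(C)c1ccco1>>C/[C:5]([CH:9]=[C:4]=O)=[C:6](\C)c1ccco1`, C6 carries a methyl group and a furan ring joined through the carbon next to its oxygen, C5 carries a second methyl group, C9 carries one hydrogen, and C4 is the carbonyl carbon. The step drawn here, read from left to right, is an electrocyclic ring opening of a cyclobutenone to a vinylketene. The reactant's four-membered ring runs through C4, C9, C5 and C6, with a double bond between C5 and C9, and C6 is a quaternary stereocentre bonded to C4 and C5 within that ring. The ring opens at C4-C6, the single bond between the carbonyl carbon and the quaternary carbon, which breaks. C9-C5 drops to a single bond. C5-C6 rises to a double bond. C4-C9 rises to a double bond. The product is an open chain with a ketene end, where C4 now bears the oxygen and C9, each by a double bond. C6 is now an alkene carbon bearing its methyl group and the furan ring, and its new double bond to C5 is drawn with the two methyl groups on the same side. The geometries come from B3LYP-D3(BJ)/def2-SVP; the barriers, electronic energies in the gas phase, count from the minimum at the reactant end of the path. The barrier of this step: 28.9 kcal/mol at M06-2X/def2-TZVP; 30.4 kcal/mol at ωB97M-V/def2-TZVP; the move, +1.5 kcal/mol. In its class 127 steps are computed alike, median move +1.0 kcal/mol; eight of ten are found in the span from +0.6 kcal/mol to +1.5 kcal/mol: this step lies at the upper edge of that span. What carries over to a next step computed alike is the barrier at M06-2X/def2-TZVP plus the class's median, with an allowance of 0.5 kcal/mol, as an estimate of the barrier at ωB97M-V/def2-TZVP: among the steps counted the allowance covered eight of ten or more. Left as it stands, this step's 28.9 kcal/mol at M06-2X/def2-TZVP lies 1.5 kcal/mol from its barrier at ωB97M-V/def2-TZVP; adding the median gives 29.9 kcal/mol and leaves 0.5 kcal/mol: within the allowance. The 127 steps counted include this step.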